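Begin with what the drawing commits to: `F/[C:3]([CH:7]=[CH2:4])=[CH:6]\CCC/[CH:8]=[CH:2]/F>>F[C:3]1=[CH:7][CH2:4][C@@H:2](F)[C@@H:8]2CCC[C@@H:6]12`. A fluorine sits on C3, and C3 also carries a vinyl group made of C7 and C4, with C4 as a methylene end. A second fluorine sits on C2, which is doubly bonded to C8. A chain of three methylene groups ties C8 to C6, and C6 is doubly bonded to C3.

The step drawn here, read from left to right, is an intramolecular Diels-Alder reaction.

What has to change? Two bonds form, C4-C2 and C6-C8. C7-C3 rises to a double bond. C4-C7, C3-C6 and C2-C8 each drops to a single bond. The product as drawn holds a six-membered ring fused to a five-membered ring. The ring fusion at the saddle point is trans.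

What barrier should such a step have? The forecaster reasoned that neither partner was activated. It thought the fluorine on C2 would narrow the frontier gap only slightly, and it thought the fluorine on C3 would do little to help. The forecaster judged that the tether would preorganise the partners, but it reasoned that reaching the trans fusion would stretch the tether awkwardly. It expected uneven bond formation around the fluorine on C2 to add to the climb.

And how far down should the product lie? The forecaster reasoned that trading two pi bonds for two sigma bonds would release much energy. It expected the fused rings and the trans fusion to trim that gain, and it thought moving the fluorine on C2 from a vinylic to a saturated carbon would help.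

A number means nothing until its convention is fixed. What follows is electronic energy at ωB97M-V/def2-TZVP on geometries from B3LYP-D3(BJ)/def2-SVP in the gas phase, with each barrier counted from the reactant at its lowest located minimum, wherever nothing else is named.

How high, then, is the saddle point? The calculation gives a barrier of 32.5 kcal/mol in electronic energy above the reactant at its lowest located minimum at ωB97M-V/def2-TZVP//B3LYP-D3(BJ)/def2-SVP in the gas phase. The blind forecast of 29.0 kcal/mol for the barrier in electronic energy above the reactant at its lowest located minimum at ωB97M-V/def2-TZVP//B3LYP-D3(BJ)/def2-SVP in the gas phase was 3.5 kcal/mol too low.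

From where else can the climb be counted? The minimum at the reactant end of the path is a starting point of its own, and from it comes a barrier of 29.6 kcal/mol in electronic energy above the minimum at the reactant end of the path at ωB97M-V/def2-TZVP//B3LYP-D3(BJ)/def2-SVP in the gas phase.

Does the method matter? Keeping the structures of the saddle point and of the minima on both sides as B3LYP-D3(BJ)/def2-SVP gave them, the barrier in electronic energy above the reactant at its lowest located minimum in the gas phase is 28.1 kcal/mol at B3LYP-D3(BJ)/def2-SVP, 31.2 kcal/mol at M06-2X/6-311+G(d,p), 32.5 kcal/mol at M06-2X/def2-TZVP, 27.6 kcal/mol at PBE0-D3(BJ)/def2-TZVP and 32.5 kcal/mol at ωB97M-V/def2-TZVP.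

How far does each method stand from the level that built the geometries? With B3LYP-D3(BJ)/def2-SVP as the reference, M06-2X/6-311+G(d,p)//B3LYP-D3(BJ)/def2-SVP gives a barrier, counted from the reactant at its lowest located minimum, that is 3.1 kcal/mol higher, in electronic energy in the gas phase. In the same comparison, with B3LYP-D3(BJ)/def2-SVP as the reference, M06-2X/def2-TZVP//B3LYP-D3(BJ)/def2-SVP gives a barrier, counted from the reactant at its lowest located minimum, that is 4.4 kcal/mol higher, in electronic energy in the gas phase. A third comparison completes the set: with B3LYP-D3(BJ)/def2-SVP as the reference, PBE0-D3(BJ)/def2-TZVP//B3LYP-D3(BJ)/def2-SVP moves the barrier, counted from the reactant at its lowest located minimum, by no more than 0.5 kcal/mol, in electronic energy in the gas phase: the two values count as about the same.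

Where does the step lead? The step ends with a reaction energy that comes to -38.1 kcal/mol in electronic energy between the reactant and the product, each at its lowest located minimum at ωB97M-V/def2-TZVP//B3LYP-D3(BJ)/def2-SVP in the gas phase. The blind forecast of -36.0 kcal/mol for the reaction energy in electronic energy between the reactant and the product, each at its lowest located minimum at ωB97M-V/def2-TZVP//B3LYP-D3(BJ)/def2-SVP in the gas phase was 2.1 kcal/mol too high. The path itself shows a reaction energy that comes to -41.1 kcal/mol in electronic energy between the minima at the two ends of the path at ωB97M-V/def2-TZVP//B3LYP-D3(BJ)/def2-SVP in the gas phase. The geometry's own level yields a reaction energy that comes to -36.5 kcal/mol in electronic energy between the minima at the two ends of the path at B3LYP-D3(BJ)/def2-SVP in the gas phase.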